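The 4-chlorophenyl member is `CO[C@@H:2]1[C:6](=O)[CH:1]=[C:7]1c1ccc(Cl)cc1>>CO/[CH:2]=[C:7](/c1ccc(Cl)cc1)[CH:1]=[C:6]=O`, and the cyclopropyl member is `CO[C@@H:2]1[C:6](=O)[CH:1]=[C:7]1C1CC1>>CO/[CH:2]=[C:7](/C1CC1)[CH:1]=[C:6]=O`. The two reactions shown share their class: either one, taken from left to right as drawn, is an electrocyclic ring opening of a cyclobutenone to a vinylketene.

The single change between the two structures is the group on C7: a 4-chlorophenyl ring in the 4-chlorophenyl member, a cyclopropyl ring in the cyclopropyl member. On the left-hand side of each reaction stands a four-membered ring of C2, C6, C1 and C7. C6 is the carbonyl carbon, C1 and C7 share the ring's double bond, and C2 carries a methoxy group. On the right-hand side stands an open chain running C2, C7, C1, C6, with the ketene unit at C6 and the methoxy group on C2. In both members C6-C2 breaks, and the ring is gone. C6-C1 rises to a double bond, and C7-C2 rises to a double bond. C1-C7 drops to a single bond. On each side of the arrow, the changed group sits on C7, directly on an atom whose bonds change. C7 is bonded to C2, one end of the bond that breaks. C6, the other end of that bond, lies two bonds from C7 by way of C1.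

What is compared throughout is the electronic reaction energy at B3LYP-D3(BJ)/def2-SVP; which member has the lower, that is the more negative, reaction energy is said only for differences above 1.0 kcal/mol; for both members the reaction energy is taken between the reactant and the product, each at its lowest located minimum, right-hand side less left-hand side; reactants and products keep their gas-phase structures, and the solvent model is applied to these in a single-point calculation. Taken in the gas phase, the reaction energy is -3.4 kcal/mol in the 4-chlorophenyl member's case and -4.7 kcal/mol in the cyclopropyl member's, so that the cyclopropyl member lies 1.3 kcal/mol lower. In a conductor-like polarizable continuum model of acetonitrile, -2.0 kcal/mol is computed as the reaction energy of the 4-chlorophenyl member, -2.1 kcal/mol as that of the cyclopropyl member: a difference of 0.1 kcal/mol, too close to call. The cyclopropyl member's reaction energy less the 4-chlorophenyl member's equals the energy of an exchange on paper, in which the cyclopropyl member's reaction runs forwards and the 4-chlorophenyl member's backwards. The 4-chlorophenyl member's reaction energy shifts by +1.4 kcal/mol between the gas phase and the conductor-like model of acetonitrile; the cyclopropyl member's shifts by +2.6 kcal/mol; the difference reads -1.3 kcal/mol in the gas phase and -0.1 kcal/mol in the conductor-like model of acetonitrile and so changes by 1.2 kcal/mol. The count for this class covers 275 pairs built from 256 reactions: this change of medium shifts a reaction energy by 1.8 kcal/mol and the difference within a pair by 0.5 kcal/mol, median sizes; in eight pairs out of ten the difference changes by at most 1.0 kcal/mol; a lower member is named in the gas phase in 198 pairs; in the conductor-like model of acetonitrile that member stays lower in 184, gives way in none, and the call is too close in 14; this pair is part of that count. If a further pair from the class is to be judged, take the difference in the conductor-like model of acetonitrile to be its value in the gas phase: within 1.0 kcal/mol of that value eight times out of ten; the ranking is kept in 184 of 198 ranked pairs; the 0.5 kcal/mol of a difference compares with 1.8 kcal/mol for a reaction energy on its own: at least double; the 1.0 kcal/mol reflects how the differences scatter, not how accurate the continuum model is. Held against that rule, this pair's difference changes by 1.2 kcal/mol, outside the rule's 1.0 kcal/mol; in the gas phase the lower reaction energy belongs to the cyclopropyl member; in the conductor-like model of acetonitrile the call is too close.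

How often such an estimate holds was counted on some computed cases of the class; for further cases it may hold less often.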